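Study notes, drawings first. The first reaction as drawn: `N/[N:2]=[C:8](\N)[CH2:10][CH:5]=O>>N[N:2]([CH:5]=O)[C:8](N)=[CH2:10]`. The second reaction as drawn: `[H]/[C-:9]=[NH+:3]/C1(C)NC1[CH3:4]>>CC12NC1[CH2:4][CH2:9][NH:3]2`.

Start with the left side of the first reaction. The reactant `N/[N:2]=[C:8](\N)[CH2:10][CH:5]=O` is one open-chain molecule with no ring anywhere. Reading along it: an amino group on N2, a double bond from N2 to C8, a second amino group on C8, then the methylene carbon C10, then the aldehyde carbon C5 with its oxygen and its one hydrogen. Three nitrogens, three carbons, one oxygen. Now the right side, `N[N:2]([CH:5]=O)[C:8](N)=[CH2:10]`. The same seven heavy atoms are there, still in one open-chain molecule, but they are joined differently. The carbonyl unit on C5 now hangs on N2, and N2 carries three single bonds: to its amino group, to C5 and to C8. C8 keeps its amino group and has a carbon-carbon double bond out to C10, which has become a terminal methylene.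

Which bonds change? C5-N2 forms. C10-C5 breaks. C10-C8 rises to a double bond, and C8-N2 drops to a single bond. That is one bond made, one bond lost and a double bond moved one place along the chain. In words, the formyl group sits on C10 on the left and on N2 on the right, with C8 between those two atoms. The reacting atoms C5, N2, C8 and C10 form a ring of four atoms at the transition state. No hydrogen is among them: every hydrogen stays on its atom, four on the two amino groups, two on C10 and one on C5. Seven bonds to hydrogen go in and seven come out.

Each barrier is counted from the minimum at the reactant end of the path; all stand at ωB97M-V/def2-TZVP on geometries from B3LYP-D3(BJ)/def2-SVP in the gas phase. Zero-point and thermal terms come from a frequency calculation at B3LYP-D3(BJ)/def2-SVP, at 298.15 K.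

The barrier of the first reaction, kind by kind, in kcal/mol: 36.5 (electronic energy), 35.5 (with zero-point energy), 35.1 (enthalpy), 36.6 (free energy, harmonic, 1 atm), 36.1 (free energy, low modes after Grimme, 1 M).

The second reaction starts from a ring. Its reactant `[H]/[C-:9]=[NH+:3]/C1(C)NC1[CH3:4]` is built on a three-membered ring of two carbons and one nitrogen, and the ring nitrogen bears a hydrogen. One ring carbon has no hydrogen: it carries a methyl group and the nitrogen N3. The other ring carbon has one hydrogen and the methyl carbon C4, and H4 is one of the three hydrogens on C4. Hanging off the ring through N3 is a short unit with formal charges: N3 bears a hydrogen and a plus charge, it is double-bonded to C9, and C9 bears one hydrogen and a minus charge. The molecule is neutral overall, with seven heavy atoms: five carbons and two nitrogens.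

The right side, `CC12NC1[CH2:4][CH2:9][NH:3]2`, has two rings and no formal charges. The three-membered ring is still there, and a five-membered ring now shares its carbon-carbon bond. Going round the new ring: the ring carbon with the methyl group, N3, C9, C4, the ring carbon with one hydrogen, and back. C4 and C9 are both methylene carbons on the right side, and N3 is a neutral amine nitrogen with its hydrogen.

Bond by bond: C9-C4 forms and closes the five-membered ring. C4-H4 breaks. C9-H4 forms, which takes H4 from C4 over to C9. C9-N3 drops to a single bond, and the two formal charges are gone on the right side. Two bonds form, one breaks, and one goes from double to single. At the saddle point three of the four named atoms, C9, C4 and H4, form a ring, and C9-N3 lies outside it. In short, C9 has put itself into the bond between C4 and the former H4. Counting bonds to hydrogen off the left side gives ten: one each on C9, N3, the ring nitrogen and the ring carbon, and three each on C4 and on the other methyl group. The right side also has ten, with H4 now counted on C9.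

The second reaction's barrier in kcal/mol: electronic energy 33.0; with zero-point energy 30.6; enthalpy 30.0; free energy (harmonic, 1 atm) 31.6; free energy (low modes after Grimme, 1 M) 31.4.

Moving the standard state from 1 atm to 1 M leaves both free-energy barriers as they are: in each reaction one species goes in and one saddle point comes out. What is left of the last step once the standard state is set aside, about -0.5 in the first reaction and about -0.1 kcal/mol in the second, is the low modes' treatment after Grimme.

Back to the drawings, both at once. Each reaction takes one neutral molecule with seven heavy atoms and gives one isomer of it. In each, a carbon-nitrogen double bond on the left becomes a single bond on the right. The differences are plain too. The first reaction has no ring on either side, and the second has one ring on the left and two on the right. The first reaction carries a carbonyl group and three nitrogens; the second has two nitrogens and no oxygen. The new bond of the first reaction joins carbon to nitrogen, and the new bonds of the second join carbon to carbon and carbon to hydrogen. The left side of the second reaction has a plus and a minus on neighbouring atoms. What travels in the first reaction is a whole formyl group with its hydrogen on board; what travels in the second is a single hydrogen.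

Putting the formyl shift next to the ring closure, in the second reaction a hydrogen is among the atoms whose bonds form or break, in the first reaction none is; both start from one molecule and end as one; the two are paired because their electronic barriers lie within 5.0 kcal/mol, their heavy atoms within three, they share no molecule and are not of one class. In electronic energy the first reaction's barrier is the higher by 3.5 kcal/mol, in free energy (low modes after Grimme, 1 M) by 4.7 kcal/mol: the gap has grown by 1.2 kcal/mol. Zero-point energy changes the first reaction's barrier less the second's by +1.4, the step to enthalpy by +0.2, the step to free energy by -0.1 and the last step by -0.3 kcal/mol: +1.2 kcal/mol in all, from +3.5 kcal/mol in electronic energy to +4.7 kcal/mol in free energy (low modes after Grimme, 1 M); a plus raises the first reaction's barrier against the second's. The largest of the four parts is that of zero-point energy; that step leads in 74 of every 100 pairs of this kind (a hydrogen at the changing bonds in one reaction alone; both from one molecule to one) drawn as this one is, computed alike, in which one step leads at all. With zero-point energy the second reaction's barrier changes by -2.4 and the first reaction's by -1.0 kcal/mol: the lower step, by 1.4 kcal/mol, is the second reaction's.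

C4-H4, the bond that breaks in the second reaction, sits on the methyl group drawn on a carbon of the three-membered ring. The first reaction has seven modes above 2,500 cm-1 in the reactant and seven at the saddle point; the second has ten and nine; in both the first count equals the number of bonds to hydrogen atoms; C4-H4, the one bond to hydrogen that breaks in the second reaction, stands beside one such mode that is missing at its saddle point; the first reaction has no bond to hydrogen that breaks and keeps every such mode. For the formyl shift and the ring closure, the modes above 2,500 cm-1 move the first reaction's barrier by +0.3 and the second's by -4.0 kcal/mol: the second reaction's part is the lower by 4.3 kcal/mol; all other modes together move the first's by -1.3 and the second's by +1.6 kcal/mol. Back to our pair, the formyl shift beside the ring closure that moves a hydrogen: as in 79 of 100 pairs of this kind, the reaction with a hydrogen among the atoms whose bonds form or break has the lower zero-point step; this share is counted over all pairs of the kind, and asks only which zero-point step is the lower. Stretches of bonds to hydrogen make up the modes above 2,500 cm-1; the second reaction's saddle point has one such stretch fewer than the reactant, that of the bond to hydrogen that breaks, and that stretch's zero-point energy comes off the barrier; all other modes together take back 2.9 kcal/mol of the 4.3 kcal/mol that the modes above 2,500 cm-1 put between the two zero-point steps.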